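In both reactions the reactant is a four-membered ring of three carbons and one oxygen, with a ring double bond and a ring carbon that bears two methyl groups. The difluoromethyl member is drawn as `C[C:9]1(C)[O:8][CH:7]=[C:2]1C(F)F>>C[C:9](C)=[C:2](C(F)F)[CH:7]=[O:8]`, and the propanoyl member as `CCC(=O)[C:2]1=[CH:7][O:8][C:9]1(C)C>>CCC(=O)[C:2]([CH:7]=[O:8])=[C:9](C)C`. The labels are shared, and so is the bond change as drawn. O8-C9 breaks, O8-C7 rises to a double bond, C7-C2 drops to a single bond and C2-C9 rises to a double bond, which leaves an open chain.

The one change in the structure is the group on C2: difluoromethyl in one reaction, propanoyl in the other. C2 is bonded to C9, so the group stands next to the bond that breaks. It also stands directly on an atom whose ring bonds to C7 and C9 both change in the drawing.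

Three questions are open. What does this exchange of groups do to the barrier? What happens at the breaking bond in each transition state? Where does each step end?

The setting, unless another is named: electronic energy, ωB97M-V/def2-TZVP//B3LYP-D3(BJ)/def2-SVP, the gas phase, with a barrier measured from the reactant at its lowest located minimum. For the barrier, going from the propanoyl member to the difluoromethyl member raises the barrier in electronic energy above the reactant at its lowest located minimum at ωB97M-V/def2-TZVP//B3LYP-D3(BJ)/def2-SVP in the gas phase by 2.8 kcal/mol, from 23.5 kcal/mol to 26.3 kcal/mol.

Now the two saddle points, and with them the one bond that breaks outright. The optimised structure of the difluoromethyl member has an O8-C9 distance of 2.10 Å at the transition state of the difluoromethyl member, and that of the propanoyl member has an O8-C9 distance of 2.13 Å at the transition state of the propanoyl member. The bond orders are of Wiberg's kind, in the IAO basis, at B3LYP-D3(BJ)/def2-SVP. How far has O8-C9 come in each member? The share of its change in bond order that O8-C9 has made at the transition state of the propanoyl member, 63%, and that at the transition state of the difluoromethyl member, 60%, are about the same. As for the place of each saddle point on its path, the transition state of the difluoromethyl member is central, while the transition state of the propanoyl member is late.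

Each ring opening ends at its open-chain product, and the reaction energy in electronic energy between the reactant and the product, each at its lowest located minimum at ωB97M-V/def2-TZVP//B3LYP-D3(BJ)/def2-SVP in the gas phase for the difluoromethyl member, -18.8 kcal/mol, is lower than that for the propanoyl member, -12.9 kcal/mol. A second pair of barriers comes from the method that supplied the geometries: the barrier in electronic energy above the reactant at its lowest located minimum at B3LYP-D3(BJ)/def2-SVP in the gas phase for the propanoyl member, 19.7 kcal/mol, is lower than that for the difluoromethyl member, 22.8 kcal/mol.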